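The groups on and next to the reacting atoms can be read off the structures as drawn: `C[C@@H:7]1[CH:5]=[C:8](c2cccc([N+](=O)[O-])c2)[CH2:6][C:1]1=[O:9]>>C/[CH:7]=[CH:5]\[C:8](c1cccc([N+](=O)[O-])c1)=[CH2:6].[C-:1]#[O+:9]`. The step drawn here, read from left to right, is a cheletropic loss of carbon monoxide from a cyclic ketone to a diene.

The reactant is a ketone in a five-membered carbocycle, and its ring runs C1, C7, C5, C8, C6 and back to C1. C1 is the carbonyl carbon, with O9 as its oxygen. C7, on one side of it, bears a methyl group and one hydrogen and is the ring's one stereocentre, drawn with a defined configuration. C6, on the other side, is a methylene group. The ring's double bond lies between C5 and C8, one atom removed from the carbonyl carbon on either side. C5 bears one hydrogen. C8 carries the aryl group, a phenyl ring with a nitro group in the meta position.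

Two bonds break, C7-C1 and C6-C1, both of them to the carbonyl carbon; the ring opens and C1 leaves with O9 as carbon monoxide. The C1-O9 double bond of the ketone becomes the triple bond of that molecule, drawn with a negative charge on C1 and a positive charge on O9. In the organic fragment, C5-C8 drops to a single bond, C7-C5 rises to a double bond and C8-C6 rises to a double bond. The product is an open-chain diene: C7 bears the methyl group and one hydrogen and is no longer a stereocentre, C6 is a terminal methylene group, and the new C7-C5 double bond is drawn with the methyl group and C8 on the same side.

The geometries come from B3LYP-D3(BJ)/def2-SVP; the barriers, electronic energies in the gas phase, count from the reactant at its lowest located minimum. The barrier of this step: 57.7 kcal/mol at M06-2X/def2-TZVP; 60.0 kcal/mol at ωB97M-V/def2-TZVP; the move, +2.3 kcal/mol. The class's own record, 378 steps computed alike: a median move of +2.4 kcal/mol, eight of ten from +2.0 kcal/mol to +2.7 kcal/mol: this step lies inside that span. What to allow for on a next step of this class computed alike: 0.4 kcal/mol around the barrier at M06-2X/def2-TZVP with the class's median added, as in eight of ten or more of these steps. For this step the sum is 60.1 kcal/mol and the barrier at ωB97M-V/def2-TZVP 60.0 kcal/mol: 0.1 kcal/mol apart, within the allowance.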